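`CC[C:6](CC)=[C:2]=O.CO[C:5]#[CH:8]`

Two bonds have to be made, C6-C8 and C2-C5, and the reaction as drawn shows you where: `CC[C:6](CC)=[C:2]=O.CO[C:5]#[CH:8]>>CC[C:6]1(CC)[C:2](=O)[C:5](OC)=[CH:8]1`. As drawn, from left to right, this step is a [2+2] cycloaddition of a ketene with an alkyne to a cyclobutenone. What does each molecule bring? On the left you have the ketene `CC[C:6](=[C:2]=O)CC`: C6 carries two ethyl groups and a double bond to C2, and C2 carries a double bond to oxygen. Its partner is the alkyne `[CH:8]#[C:5]OC`, with a triple bond between C5 and C8, a methoxy group on C5 and a hydrogen on C8. Which atoms pair up? C6 forms its new bond to C8, the end with the hydrogen, and C2 forms its new bond to C5, the end with the methoxy group. And what has to give way? As drawn, no bond breaks outright: C6-C2 drops to a single bond, and C5-C8 is left as a double bond. What is new in the product `CC[C:6]1(CC)[CH:8]=[C:5](OC)[C:2]1=O`? A four-membered carbon ring, in which C6 now has four single bonds and C2 is a ring carbonyl carbon. Geometries from B3LYP-D3(BJ)/def2-SVP; on them electronic energies in the gas phase, barriers from the separated molecules. The barrier of this step: 27.5 kcal/mol at M06-2X/def2-TZVP; 26.3 kcal/mol at ωB97M-V/def2-TZVP; the move, -1.2 kcal/mol. In its class, 102 steps computed alike, the same change comes to -0.8 kcal/mol in the median and to between -1.5 kcal/mol and 0.0 kcal/mol in eight of ten: this step lies inside that span. For a next step computed alike expect the barrier at ωB97M-V/def2-TZVP within 0.8 kcal/mol of its barrier at M06-2X/def2-TZVP plus the class's median: for eight of ten or more of the counted steps the allowance was enough. Left as it stands, this step's 27.5 kcal/mol at M06-2X/def2-TZVP lies 1.2 kcal/mol from its barrier at ωB97M-V/def2-TZVP; the median puts the sum at 26.7 kcal/mol, a distance of 0.4 kcal/mol: within the allowance. This step is one of the 102 steps counted.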